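The question is how the step `COC(OC)[C:8](=[O:7])[C:5](C)(C)[C:2](=[O:3])[O-:9]>>COC(OC)[C:8]([O-:7])=[C:5](C)C.[C:2](=[O:3])=[O:9]` runs from its reactant end to its product end, where its transition state lies and how high its barrier stands.

The one bond that has to be broken is C2-C5, and no new bond between unbonded atoms has to be made. Of the bonds that remain, C5-C8 rises to a double bond, C8-O7 drops to a single bond and O9-C2 rises to a double bond.

In the reactant, `COC(OC)[C:8](=[O:7])[C:5](C)(C)[C:2](=[O:3])[O-:9]`, C2 is the carboxylate carbon, bonded to O3 and O9, and the formal negative charge stands on O9. C5 carries two methyl groups and is joined to both C2 and C8. C8 is the ketone carbon, double-bonded to O7, and its remaining neighbour is the carbon with the two methoxy groups. On the product side, `COC(OC)[C:8]([O-:7])=[C:5](C)C` holds C5 and C8 in a carbon-carbon double bond with the formal negative charge on O7, and C2 leaves with O3 and O9 as carbon dioxide, `O=C=O`. The formal negative charge therefore stands on a different oxygen at each end of the step.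

The step drawn here, read from left to right, is a loss of carbon dioxide from a beta-keto carboxylate.

The energies come next. Throughout, the level is B3LYP-D3(BJ)/ma-def2-SVP (with p functions on hydrogen) in a conductor-like polarizable continuum model of water, the energies are given in electronic energy and a barrier is counted from the minimum at the reactant end of the path, unless something else is named; the geometries were optimised in that medium too. For the bonds, the bond orders are of Wiberg's kind, in the IAO basis. The path runs in two stages through a single transition state, with no minimum between them.

The bond to look at along the path is C2-C5, between the carboxylate carbon and the carbon with the two methyl groups. The point at 23% of the stretch of the path in which the bonds change has an electronic energy at B3LYP-D3(BJ)/ma-def2-SVP (with p functions on hydrogen) in a conductor-like polarizable continuum model of water of 5.8 kcal/mol above the minimum at the reactant end of the path, with 1.75 Å for C2-C5 (bond order 0.75). Where on the stretch does C2-C5 reach the middle of its change? C2-C5 reaches half of its change at 54% of the stretch of the path in which the bonds change. Then the atoms to look at are again C2 and C5, with O3 and O9 on the departing carbon. The point at 99% of the stretch of the path in which the bonds change has an electronic energy at B3LYP-D3(BJ)/ma-def2-SVP (with p functions on hydrogen) in a conductor-like polarizable continuum model of water of 23.1 kcal/mol above the minimum at the reactant end of the path, with 2.73 Å for C2-C5 (bond order 0.08). The step carries a 23.0 kcal/mol reaction energy between the minima at the two ends of the path, in electronic energy at B3LYP-D3(BJ)/ma-def2-SVP (with p functions on hydrogen) in a conductor-like polarizable continuum model of water.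

How high is the barrier? The step has a barrier that comes to 23.1 kcal/mol above the minimum at the reactant end of the path, in electronic energy at B3LYP-D3(BJ)/ma-def2-SVP (with p functions on hydrogen) in a conductor-like polarizable continuum model of water. Beside it stands a barrier that comes to 24.3 kcal/mol above the minimum at the reactant end of the path, in electronic energy at ωB97M-V/def2-TZVP//B3LYP-D3(BJ)/ma-def2-SVP (with p functions on hydrogen) in a conductor-like polarizable continuum model of water.

Where does the transition state lie? 99% of the stretch of the path in which the bonds change lies before the transition state. How far has the breaking bond changed at the transition state? At the transition state the breaking bond stands at 95% of its change in bond order; under 40% counts as early and over 60% as late, so it is late; the per cent of the stretch measures something else, the place on the way.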